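I start at the reactant end of the path and I take the structures as drawn. The reaction is `CC(=O)/[C:3](C)=[S+:9]/[O-:7].FC[C:1]#[CH:6]>>CC(=O)[C@@:3]1(C)[S:9][O:7][CH:6]=[C:1]1CF`. The step drawn here, read from left to right, is a 1,3-dipolar cycloaddition of a sulfine (a thiocarbonyl oxide) to an alkyne. This sulfine has two forms, and this step starts from the one with the larger group on carbon across from the oxygen; its barrier and reaction energy count from that form alone.

I take the sulfine now, `CC(=O)/[C:3](C)=[S+:9]/[O-:7]`. C3 carries a methyl group and an acetyl group. C3 is double-bonded to S9. S9 holds the positive charge, and O7, bonded to S9, holds the negative one. So C3, S9 and O7 form a chain with C3 and O7 at its ends. Next comes the alkyne, `FC[C:1]#[CH:6]`. C1 and C6 share the triple bond. C6 carries a hydrogen, and C1 carries the fluoromethyl group.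

Now the right side, `CC(=O)[C@@:3]1(C)[S:9][O:7][CH:6]=[C:1]1CF`. I read the new connections off it. C3 is bonded to C1, and O7 is bonded to C6. Those are the two bonds that form. The ring runs C3, S9, O7, C6, C1 and has five atoms. C3-S9 drops to a single bond. C1-C6 is triple on the left and double on the right. C3 now carries the methyl group, the acetyl group, S9 and C1. The formal charges on S9 and O7 are gone on the right.

I need two conventions for the numbers. Unless something else is named, an energy here is an electronic energy at B3LYP-D3(BJ)/def2-SVP in the gas phase and a barrier is counted from the complex of the two partners. Bond orders are Wiberg bond orders in the IAO basis and charges are IAO charges.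

I keep my eye on C3 and O7, and on the alkyne carbons C1 and C6. The calculation has the reacting atoms in a ring of five atoms at the transition state, in the s-trans form: the oxygen of the non-reacting carbonyl group on C3 lies on the side of its bond to C3 away from the double bond C3-S9. Along the path the bonds change in one stage. Where does the transition state lie? The transition state lies at 38% of the stretch of the path in which the bonds change. The two new bonds are C3-C1 and O7-C6, and I read them there: once 38% of the stretch of the path in which the bonds change lies behind, the electronic energy at B3LYP-D3(BJ)/def2-SVP in the gas phase has come to 19.9 kcal/mol above the complex of the two partners; C3-C1 measures 2.31 Å (bond order 0.29), O7-C6 measures 2.05 Å (0.35).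

How high is the barrier? The calculation gives a barrier of 19.9 kcal/mol at B3LYP-D3(BJ)/def2-SVP in the gas phase, in electronic energy, above the complex of the two partners. Beside it stands a barrier of 27.7 kcal/mol at ωB97M-V/def2-TZVP//B3LYP-D3(BJ)/def2-SVP in the gas phase, in electronic energy, above the complex of the two partners. How far have the bond changes come at this saddle point? Judged by how far the bond changes have come at the transition state, 31% on average (under 40% early, over 60% late), the transition state is early; the per cent of the stretch says where it lies on the way, which is another measure.

Then I turn to C3-C1 and O7-C6 once more: once 96% of the stretch of the path in which the bonds change lies behind, the electronic energy at B3LYP-D3(BJ)/def2-SVP in the gas phase has come to 33.8 kcal/mol below the complex of the two partners; C3-C1 measures 1.67 Å (bond order 0.90), O7-C6 measures 1.40 Å (1.03). From the point at 96% of that stretch the energy has 20.4 kcal/mol yet to fall to the minimum at the product end of the path. The whole step has a reaction energy of -54.2 kcal/mol at B3LYP-D3(BJ)/def2-SVP in the gas phase, in electronic energy, between the minima at the two ends of the path. Oxidised sulfur needs a larger basis than def2-SVP. With the geometries unchanged, a better level, ωB97M-V/def2-TZVP, gives this step a reaction energy of -45.9 kcal/mol.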